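Let us put the two structures on the board, `CO[C:9](=[CH2:8])[O:7][CH2:1][C:2](c1ccco1)=[CH2:3]` on the left and `CO[C:9]([CH2:8][CH2:3][C:2](c1ccco1)=[CH2:1])=[O:7]` on the right, and begin where the forecaster began. The forecaster thought of an allyl vinyl ether rearranging through a cycle of six atoms. It reasoned that the methoxy group on C9 would make C8 a willing partner for C3. The forecaster argued that the same methoxy group should steady positive character at C9 as the oxygen lets go of its carbon. The furyl group on C2 was thought to touch the barrier only mildly, and the forecaster judged that it might help C1 carry some cationic character, a judgement that is probably mistaken, since a group on the middle carbon of an allyl unit cannot share that charge by resonance. For the height of the barrier the forecaster reasoned from a parent ether in a chair. It reasoned that the methoxy group would take something off that reference value, and that the boat should put back a greater amount. The transition state was expected to stand midway between the two sides. The forecaster pictured the oxygen-carbon distance stretched and the carbon-carbon contact still somewhat wider than that.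

Now we read the drawing for ourselves. C8-C3 forms and O7-C1 breaks. C9-O7 rises to a double bond, the carbonyl of the methyl ester, and C1-C2 rises to a double bond as well. C8-C9 drops to a single bond, and C2-C3 drops to a single bond. The furyl group stays on C2 throughout, and the methoxy group stays on C9. The reacting atoms make a ring of six at the transition state, in a boat, and the path has a single stage.

We start with the geometry of that ring, and with the new carbon-carbon contact. The optimised saddle point has C8-C3 measuring 2.39 Å at the transition state, against C8-C3 measuring 1.54 Å at the product end of the path. The blind forecast of 2.35 Å for C8-C3 at the transition state is 0.04 Å shorter than the calculated value and counts as a hit. Next we look at the ether bond. In the calculation we find O7-C1 measuring 1.42 Å at the reactant end of the path and then O7-C1 measuring 1.79 Å at the transition state. On this distance, the forecast of 2.15 Å for O7-C1 is 0.36 Å longer than the calculated value.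

How high does the boat sit? A word on conventions before the energy: barriers are counted from the reactant at its lowest located minimum; unless something else is named they are given in electronic energy, in the gas phase, at B3LYP-D3(BJ)/def2-TZVP//B3LYP-D3(BJ)/def2-SVP. The climb to the saddle point comes out as a barrier in electronic energy above the reactant at its lowest located minimum at B3LYP-D3(BJ)/def2-TZVP//B3LYP-D3(BJ)/def2-SVP in the gas phase that comes to 20.7 kcal/mol. The blind forecast of 29.0 kcal/mol for the barrier in electronic energy above the reactant at its lowest located minimum at B3LYP-D3(BJ)/def2-TZVP//B3LYP-D3(BJ)/def2-SVP in the gas phase lies 8.3 kcal/mol over the calculated value. For the other side of the path the computed result is a reaction energy in electronic energy between the separate, relaxed molecules of the two sides at B3LYP-D3(BJ)/def2-TZVP//B3LYP-D3(BJ)/def2-SVP in the gas phase that comes to -36.8 kcal/mol.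

What remains is where along the way the saddle point lies, and for that we turn to bond orders; by bond order is meant the Wiberg bond order in the IAO basis, by charge the IAO charge, at B3LYP-D3(BJ)/def2-SVP. On the board we note that C8-C3 has covered 30% of the way to its product bond order at the transition state, and O7-C1 has covered 43% of the way to its product bond order. We write below them that on average the two forming and breaking bonds stand at 37% of their change in bond order. As to the place of the saddle point, the blind forecast that the transition state would be central does not hold: the transition state is early.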